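Student: When somebody quotes "the barrier" of this cycloaddition, which number do they mean?

Tutor: Look at the drawn structures before any number. The four-carbon partner is `o1[cH:4][cH:6][cH:2][cH:7]1`, a five-membered ring in which C4 and C7 both sit next to the ring oxygen. The two-carbon partner is `COC(=O)[C:9](F)=[CH2:5]`. Its C9 carries a fluorine and a methyl ester group, and its C5 is a plain methylene end. C4-C5 forms and C7-C9 forms. C6-C2 rises to a double bond, while C4-C6, C2-C7 and C5-C9 each drop to a single bond. The product is `COC(=O)[C@]1(F)C[C@H]2C=C[C@@H]1O2`, and the path considered is the exo one with the ester s-cis.

The forecaster reasoned that the ester would make the alkene reactive enough and that the fluorine would add almost nothing. It thought that the furan would pay for giving up its cyclic stabilisation at the saddle point, so it expected a barrier above that of an open-chain diene. For the reaction energy, the forecaster argued that turning two pi bonds into two sigma bonds should release energy, but it expected that same ring stabilisation and the oxygen bridge to take much of it back.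

Now the convention: the level is ωB97M-V/def2-TZVP//B3LYP-D3(BJ)/def2-SVP in the gas phase and the energies are given in electronic energy, unless something else is named; a barrier is counted from the separated molecules. For the saddle point the calculation gives a barrier in electronic energy above the separated molecules at ωB97M-V/def2-TZVP//B3LYP-D3(BJ)/def2-SVP in the gas phase that comes to 20.4 kcal/mol. On the height of the climb, the blind forecast of 19.0 kcal/mol for the barrier in electronic energy above the separated molecules at ωB97M-V/def2-TZVP//B3LYP-D3(BJ)/def2-SVP in the gas phase came out 1.4 kcal/mol too low, which counts as a hit. The blind forecast of -16.0 kcal/mol for the reaction energy in electronic energy between the separate, relaxed molecules of the two sides at ωB97M-V/def2-TZVP//B3LYP-D3(BJ)/def2-SVP in the gas phase came out 2.5 kcal/mol too low.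

Next we change the kind of energy. Going from electronic energy to electronic energy with zero-point energy at B3LYP-D3(BJ)/def2-SVP in the gas phase raises the barrier, counted from the separated molecules, by 1.2 kcal/mol. As for heat content, going from electronic energy to enthalpy at B3LYP-D3(BJ)/def2-SVP in the gas phase moves the barrier, counted from the separated molecules, by 0.6 kcal/mol, which counts as about the same. With the harmonic entropy included, going from electronic energy to free energy (harmonic, 1 atm) at B3LYP-D3(BJ)/def2-SVP in the gas phase raises the barrier, counted from the separated molecules, by 13.9 kcal/mol. The treatment of low modes after Grimme lets each vibration's entropy lie between that of a harmonic oscillator and that of a free rotor, closer to the rotor the softer the vibration, while zero-point energy and enthalpy stay harmonic. Treated this way, the same saddle point has a barrier in free energy (low modes after Grimme, 1 atm) above the separated molecules at ωB97M-V/def2-TZVP//B3LYP-D3(BJ)/def2-SVP in the gas phase that comes to 34.7 kcal/mol. A change of standard state leaves a barrier in free energy (low modes after Grimme, 1 M) above the separated molecules at ωB97M-V/def2-TZVP//B3LYP-D3(BJ)/def2-SVP in the gas phase that comes to 32.8 kcal/mol.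

Finally, the starting point of the count. The two partners can form a complex, and from there one finds a barrier in electronic energy above the complex of the two partners at ωB97M-V/def2-TZVP//B3LYP-D3(BJ)/def2-SVP in the gas phase that comes to 24.9 kcal/mol.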